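How far along its path does the saddle point of this step lie, and does the step go with its class?

Start at the reactant end of the path, before any bond has started to change. The reaction as drawn is `C[CH:3]=[N+:2]=[N-:9].C/[N:7]=[CH:1]/CC(F)(F)F>>C[C@@H:3]1[N:2]=[N:9][N:7](C)[C@H:1]1CC(F)(F)F`. On the left stand two separate molecules. The one written `C[CH:3]=[N+:2]=[N-:9]` holds a chain of three atoms, C3, N2 and N9, joined by two double bonds as drawn, with a formal positive charge on N2 and a formal negative charge on the terminal N9. C3 carries one methyl group and one hydrogen. The one written `C/[N:7]=[CH:1]/CC(F)(F)F` has a double bond between C1 and N7. N7 carries a methyl group. C1 carries one hydrogen and a methylene group, and that methylene group stands between C1 and a trifluoromethyl group.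

The step drawn here, read from left to right, is a 1,3-dipolar cycloaddition of a diazo compound to an imine.

Now read across the arrow, atom by atom. Two new bonds are needed. C3-C1 forms between the carbon of the diazo compound and the carbon of the imine. N9-N7 forms between the terminal nitrogen of the diazo compound and the nitrogen of the imine. Every atom on the left is still there on the right, and nothing leaves. C3-N2 drops to a single bond, and C1-N7 drops to a single bond. As drawn, a double bond joins N2 and N9 on both sides of the arrow, and the formal charges on those two atoms are gone from the product.

The product is one molecule, in which C3, N2, N9, N7 and C1 close into a ring. The groups stay where they were: C3 keeps its methyl group and its hydrogen, N7 keeps its methyl group, and C1 keeps its hydrogen and the methylene group with the trifluoromethyl group beyond it. N7 now has three single bonds, to its methyl group, to N9 and to C1. C3 and C1 are each bonded to four different groups, and both are drawn as stereocentres.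

A bond's progress is the share made of its change in Wiberg bond order from end to end of the path; the energies, electronic, in the gas phase, at B3LYP-D3(BJ)/def2-SVP, count from the complex of the two partners. 18.3 kcal/mol is the barrier, -24.2 kcal/mol the reaction energy. At the saddle point C3-C1 measures 2.10 Å (bond order 0.43) and N9-N7 measures 2.22 Å (bond order 0.30). On the mean the two forming bonds have come 35% of their way at the saddle point; the 66 steps of its class computed alike show a median of 37%, eight of ten between 33% and 41%: this step lies inside that span. Cut in two at their median reaction energy, -14.9 kcal/mol, these steps part so: the more downhill half has its saddle points at a median of 35%, the other half at 40%: in this class the bonds have come less far at the saddle points of the more downhill steps; this step is of the more downhill half. From class to class: of the 167 classes computed alike, the third whose median reaction energies are the most downhill (-107.9 kcal/mol to -35.0 kcal/mol) has its classes' saddle points at a median of 26%, the middle third 39%, the third at the uphill end (-7.8 kcal/mol to +38.4 kcal/mol) 51%; this step's class, at -14.9 kcal/mol, is of the middle third; for related steps textbooks know this direction, the more downhill the earlier the saddle point, as the Hammond postulate. In 62 of every 100 steps of this step's class the bond that stands in C3-C1's place is further along at the saddle point than the one in N9-N7's, in 0 the other way round; in 38 the two are level or no call can be made; in this step C3-C1 is the further along. In this step's class the bonds have come within 4 points of the class's median in eight of ten or more of the steps: so much to allow for on a next step of the class; less far the more downhill that next step is.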